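Start with what the drawing alone allows. In `[H]/[N:4]=[C:8](/[C:2](C)=O)[NH:5][OH:9]` the carbon C8 carries three neighbours: the imine nitrogen N4, the nitrogen N5, and the carbonyl carbon C2 of an acetyl group. N5 bears a hydrogen of its own and the oxygen O9, and O9 bears the hydrogen H9. On the product side stand `C[CH:2]=O` and `[NH+:4]#[C:8][NH:5][O-:9]`. The acetyl carbon has left C8 and now holds H9; the oxygen is drawn with a negative charge and N4 with a positive one.

Reading one side against the other, C8-C2 breaks, O9-H9 breaks, and C2-H9 forms. The atoms C2, C8, N5, O9 and H9 are the reacting atoms, and they make a ring of five atoms at the transition state.

The drawing is silent on several things. How high does the energy stand along the way? Where on the path does the transition state lie? Do the three bonds change in separate stages or in a single one? How much of each bond is left once the top has been passed? Each of these needs a number.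

Two conventions have to be fixed, otherwise the numbers mean nothing. On the energies, unless something else is named, an energy here is an electronic energy at B3LYP-D3(BJ)/def2-SVP in the gas phase, and a barrier is counted from the minimum at the reactant end of the path. On the bonds, bond orders are Wiberg bond orders in the IAO basis and charges are IAO charges.

Now to the reactant end of the path. What matters there is how distant H9 still is from C2, and what state the bond from C8 to the acetyl carbon is in. According to the calculation, 1% into the stretch of the path in which the bonds change, the electronic energy at B3LYP-D3(BJ)/def2-SVP in the gas phase stands at 31.0 kcal/mol above the minimum at the reactant end of the path; C2-H9 is 1.99 Å long (bond order 0.03), C8-C2 is 1.75 Å long (0.79), O9-H9 is 0.97 Å long (0.83).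

Next comes the question of stages. As computed, along the path the bonds change in one stage. For the hydrogen itself, which is held between an oxygen and a carbon, at the transition state, C2-H9 and O9-H9 are about equally far along.

Where is the top? On this path the transition state lies at 51% of the stretch of the path in which the bonds change. A position on the path is one measure; the state of the bonds is another, and judged by how far the bond changes have come, the transition state is late.

How high is it? The geometry's own level yields a barrier of 73.5 kcal/mol in electronic energy above the minimum at the reactant end of the path at B3LYP-D3(BJ)/def2-SVP in the gas phase. A sceptic asks whether a second functional with another basis tells something different, and single points on the same geometries return a barrier of 79.0 kcal/mol in electronic energy above the minimum at the reactant end of the path at ωB97M-V/def2-TZVP//B3LYP-D3(BJ)/def2-SVP in the gas phase.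

What remains is the far side of the top. The things to check there are whether H9 has settled on C2, what separates the two fragments at C8 and C2, and what the energy is beyond the summit. In the optimised path, 75% into the stretch of the path in which the bonds change, the electronic energy at B3LYP-D3(BJ)/def2-SVP in the gas phase stands at 68.5 kcal/mol above the minimum at the reactant end of the path; C2-H9 is 1.13 Å long (bond order 0.80), C8-C2 is 2.35 Å long (0.11), O9-H9 is 1.70 Å long (0.10).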